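What can be read off the drawing before any energy is asked for? The diene `[CH2:9]=[CH:6]/[CH:8]=[CH:7]/SC` carries a methylthio group on C7, one end of the chain C7, C8, C6, C9, while C9 is a plain methylene end. The partner `N#C/[CH:3]=[CH:1]/C#N` has one cyano group on C3 and one on C1. C9-C3 forms and C7-C1 forms, so a six-membered ring closes in `CS[C@H:7]1[CH:8]=[CH:6][CH2:9][C@@H:3](C#N)[C@@H:1]1C#N`. In the drawn product C6-C8 rises to a double bond, while C9-C6, C8-C7 and C3-C1 drop to single bonds, and the sulfur-bearing C7 stands next to the cyano-bearing C1.

How high should the climb be? The forecaster reasoned that the thioether pushes the diene's filled frontier orbital up and that the two cyano groups pull the partner's empty one down. It reasoned that this pairing should bring the barrier below that of an unsubstituted pair. The forecaster judged both effects to be mild, and it expected some cost from disrupting two pi systems and from turning the diene into its s-cis form. For the reaction energy the forecaster argued that two pi bonds would be traded for two sigma bonds, and it expected some lost conjugation in the dicyano partner to take a little back.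

A barrier means nothing until its convention is fixed: energies are given in electronic energy at ωB97M-V/def2-TZVP//B3LYP-D3(BJ)/def2-SVP in the gas phase, unless something else is named, and a barrier is counted from the separated molecules. For this saddle point the calculation finds a barrier in electronic energy above the separated molecules at ωB97M-V/def2-TZVP//B3LYP-D3(BJ)/def2-SVP in the gas phase that comes to 13.3 kcal/mol. The blind forecast of 15.0 kcal/mol for the barrier in electronic energy above the separated molecules at ωB97M-V/def2-TZVP//B3LYP-D3(BJ)/def2-SVP in the gas phase lies 1.7 kcal/mol over the calculated value and counts as a hit. On the product side stands a -45.4 kcal/mol reaction energy in electronic energy between the separate, relaxed molecules of the two sides at ωB97M-V/def2-TZVP//B3LYP-D3(BJ)/def2-SVP in the gas phase. As to that quantity, the blind forecast of -40.0 kcal/mol for the reaction energy in electronic energy between the separate, relaxed molecules of the two sides at ωB97M-V/def2-TZVP//B3LYP-D3(BJ)/def2-SVP in the gas phase lies 5.4 kcal/mol over the calculated value.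

What does the same saddle point give at other levels? With the saddle point and the minima on both sides kept as optimised at B3LYP-D3(BJ)/def2-SVP, the barrier in electronic energy above the separated molecules in the gas phase comes to 6.6 kcal/mol at B3LYP-D3(BJ)/def2-SVP, 10.1 kcal/mol at M06-2X/6-311+G(d,p), 12.4 kcal/mol at M06-2X/def2-TZVP and 13.3 kcal/mol at ωB97M-V/def2-TZVP. Against the geometry's own level, in electronic energy in the gas phase, the change from B3LYP-D3(BJ)/def2-SVP to M06-2X/6-311+G(d,p)//B3LYP-D3(BJ)/def2-SVP raises the barrier, counted from the separated molecules, by 3.5 kcal/mol. With the other basis, in electronic energy in the gas phase, the change from B3LYP-D3(BJ)/def2-SVP to M06-2X/def2-TZVP//B3LYP-D3(BJ)/def2-SVP raises the barrier, counted from the separated molecules, by 5.9 kcal/mol.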